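A: How high is the barrier of this step? Take the reaction as drawn: `c12c(cc(cc2)C[OH:5])C=C/C(CO1)=C/Cl.C1CCCN1c1cc[n+:4]([C:9](=O)C(C)C)cc1.CC(C)C([O-:7])=O>>C(C)([C:9]([O:5]Cc1cc2c(OC/C(=C\Cl)C=C2)cc1)=O)C.CC(C)C(=O)[OH:7].c1c[n:4]ccc1N1CCCC1`

B: What class of step do those structures make?

A: As drawn, the step is an acyl transfer from an acyl pyridinium ion to an alcohol, with a carboxylate taking the proton.

B: Then which bonds have to form, and which have to break?

A: O5-C9 forms and H5-O7 forms. C9-N4 breaks and O5-H5 breaks. Four bonds change in all, and every one of them touches C9 or H5.

B: What stands on those atoms?

A: C9 is a carbonyl carbon that carries an isopropyl group and, in the reactant, the ring nitrogen N4 of the pyridinium, which bears the formal positive charge. The same ring has a pyrrolidine nitrogen on the carbon opposite N4. O5 is the hydroxyl oxygen on a methylene group, and that methylene group is attached to a benzene ring. O7 is an oxygen of the isobutyrate, which bears the formal negative charge. In the products, N4 is a neutral pyridine nitrogen and O7 holds the former H5.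

B: What do the two bonds that must break look like in the reactant?

A: The calculation gives a C9-N4 length of 1.49 Å at the path's reactant end, and beside it O5-H5 at 1.01 Å at the reactant end.

B: Now the transition state. Where does H5 stand between O5 and O7, how close has O5 come to C9, and has N4 moved off C9 at all?

A: The saddle point shows lengths of 1.99 Å for O5-C9 and 1.27 Å for H5-O7 and 1.53 Å for C9-N4 and 1.14 Å for O5-H5 in the transition structure.

B: Can we put a figure on the bonding in each of those four contacts?

A: The bond orders are Wiberg's, from GFN2-xTB. For the two new bonds the optimised structure has an O5-C9 bond order of 0.27 at the saddle point and an H5-O7 bond order of 0.36. For the two bonds that break, it has a C9-N4 bond order of 0.83 and an O5-H5 bond order of 0.46.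

B: That brings us back to the opening question. How large is the barrier?

A: The source of energies and structures is a neural network potential, OrbMol v2. The potential imitates ωB97M-V in def2-TZVPD. The electronic energies were corrected by a small network trained on similar steps at the potential's target DFT level. Gas-phase electronic energy is meant, counted from the reactant-side minimum; in that minimum the molecules lie together as one complex. Put in those terms, the step has a barrier that comes to 4.3 kcal/mol. The start is one located arrangement of the partners, in one conformer, which need not be the lowest.

B: And where does the step finish, once the products stand?

A: Across the step there is a -17.7 kcal/mol reaction energy between the path's two minima, the products lying together as one complex. Zero-point energy is not part of the electronic energies, while a hydrogen moves in this step. At the end of this path the pyridine has left the carbon; a shallow tetrahedral adduct on the way is not ruled out at the reference level.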